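Let us start with what the forecaster could see, and what not. It saw the two drawn structures, `C[C:5](=[O:8])C[C:2](O)([OH:7])[CH2:6]O` going to `CC(O)(CO)CC(=O)O`, the bonds that change, and the method. It saw no number of the calculation.

We can read the same drawing ourselves. C2 carries two hydroxyl groups, one of them O7 with H7, and the hydroxymethyl carbon C6. One methylene group further along the chain sits the ketone carbon C5 with its oxygen O8. In the product C6 stands on C5, the former H7 stands on O8, and C2 has become the carbon of a carboxylic acid group. So C6-C5 forms and O8-H7 forms, while C2-C6 breaks and O7-H7 breaks. The reacting atoms C2, C6, C5, O8, H7 and O7 close a ring of six atoms at the transition state.

Now the forecast. The forecaster pictured a carbon migration coupled to a proton relay, all in one event. It reasoned that such a shift should be costly, with neither acid nor base to take the bond breaking and the bond making apart. The migrating carbon would have to be partly bonded to two carbons at once. The forecaster thought the oxygens would help: O7 should take on carbonyl character as its proton leaves and so push C2-C6 open, while O8 should become more basic as C5 is attacked. The forecaster expected the barrier to stay costly even with that help. For the geometry, it expected C2-C6 to be stretched beyond a normal single bond but still present. The proton should sit roughly midway between the two oxygens. The forecaster reasoned that the carbon migration would be symmetric in character, so the transition state should be central.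

We turn to the calculation, geometry before energy. The carbon bond that has to go starts with C2-C6 at 1.54 Å at the reactant end of the path, and at the saddle point we find C2-C6 at 2.12 Å at the transition state. The forecast of 2.10 Å for C2-C6 is 0.02 Å shorter than the calculated value and counts as a hit. Its partner on the other side of C6 is C6-C5 at 2.35 Å.

Next the proton. In the starting minimum we have O7-H7 at 0.98 Å at the reactant end of the path, and the optimised saddle point has O7-H7 at 1.32 Å at the transition state. On this distance, the forecast of 1.20 Å for O7-H7 is 0.12 Å shorter than the calculated value and counts as a hit. On the receiving side stands O8-H7 at 1.13 Å.

How high is the climb? A convention is needed here: the level is M06-2X/def2-TZVP//B3LYP-D3(BJ)/def2-SVP in the gas phase and the energies are given in electronic energy, unless something else is named; a barrier is counted from the minimum at the reactant end of the path. For this step the computed result is a 65.1 kcal/mol barrier in electronic energy above the minimum at the reactant end of the path at M06-2X/def2-TZVP//B3LYP-D3(BJ)/def2-SVP in the gas phase. The blind forecast of 45.0 kcal/mol for the barrier in electronic energy above the minimum at the reactant end of the path at M06-2X/def2-TZVP//B3LYP-D3(BJ)/def2-SVP in the gas phase lies 20.1 kcal/mol under the calculated value. Across the whole step we get a reaction energy of -11.4 kcal/mol in electronic energy between the minima at the two ends of the path at M06-2X/def2-TZVP//B3LYP-D3(BJ)/def2-SVP in the gas phase.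

What remains is how far each bond has come at the top. One note on the scale: bond orders are Wiberg bond orders in the IAO basis and charges are IAO charges, at B3LYP-D3(BJ)/def2-SVP. For the two bonds to hydrogen, O7-H7 has made 59% of its change in bond order at the transition state, and O8-H7 has made 58% of its change in bond order. For the two carbon bonds, C2-C6 has made 57% of its change in bond order, and C6-C5 has made 27% of its change in bond order. Over all of them, on average the four forming and breaking bonds stand at 50% of their change in bond order. Regarding where the saddle point lies along the path, the blind forecast that the transition state would be central holds: the transition state is central.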